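`[F:6][C:7][F:8].COc1ccccc1C(C)(C)[C:2]#[CH:1]`

C7 carries two fluorine atoms, F6 and F8, and no other substituent. C1 is the terminal alkyne carbon and bears one hydrogen. C2 is bonded to a quaternary carbon that holds two methyl groups and an aryl ring with a methoxy group in the ortho position. The reaction as drawn is `[F:6][C:7][F:8].COc1ccccc1C(C)(C)[C:2]#[CH:1]>>COc1ccccc1C(C)(C)[C:2]1=[CH:1][C@:7]1([F:6])[F:8]`. The step drawn here, read from left to right, is an addition of a singlet carbene to an alkyne (a cyclopropene forms). Two bonds form, C7-C1 and C7-C2, and C1-C2 drops to a double bond. The product holds a three-membered carbon ring.

The forecaster reasoned that the fluorine lone pairs would feed the empty orbital on C7 and would lower the energy of the carbene itself. That stabilisation should raise the barrier compared with a bare or alkyl carbene. The forecaster judged that the substituent on C2 would neither donate nor withdraw much. It expected a barrier typical of such a carbene adding to a simple alkyne. The forecaster reasoned that the small ring would consume a large share of the energy gained from turning a pi bond into two sigma bonds. Fluorine on the saturated ring carbon should be favourable, and the reaction should still run downhill.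

Barriers are counted from the separated molecules; unless something else is named they are given in electronic energy, in the gas phase, at ωB97M-V/def2-TZVP//B3LYP-D3(BJ)/def2-SVP. For the climb to the saddle point the calculation gives a barrier in electronic energy above the separated molecules at ωB97M-V/def2-TZVP//B3LYP-D3(BJ)/def2-SVP in the gas phase that comes to 10.8 kcal/mol. The blind forecast of 9.0 kcal/mol for the barrier in electronic energy above the separated molecules at ωB97M-V/def2-TZVP//B3LYP-D3(BJ)/def2-SVP in the gas phase lies 1.8 kcal/mol under the calculated value and counts as a hit.

Zero-point energy enters next and yields a barrier in electronic energy with zero-point energy above the separated molecules at ωB97M-V/def2-TZVP//B3LYP-D3(BJ)/def2-SVP in the gas phase that comes to 11.4 kcal/mol. Enthalpy comes then, with a barrier in enthalpy above the separated molecules at ωB97M-V/def2-TZVP//B3LYP-D3(BJ)/def2-SVP in the gas phase that comes to 11.0 kcal/mol. Free energy brings a barrier in free energy (harmonic, 1 atm) above the separated molecules at ωB97M-V/def2-TZVP//B3LYP-D3(BJ)/def2-SVP in the gas phase that comes to 22.8 kcal/mol. The treatment of low modes after Grimme places the entropy of each vibration between that of a harmonic oscillator and that of a free rotor, closer to the rotor the softer the vibration, while zero-point energy and enthalpy stay harmonic. This treatment leads to a barrier in free energy (low modes after Grimme, 1 atm) above the separated molecules at ωB97M-V/def2-TZVP//B3LYP-D3(BJ)/def2-SVP in the gas phase that comes to 23.7 kcal/mol. With the other standard state, the harmonic treatment shows a barrier in free energy (harmonic, 1 M) above the separated molecules at ωB97M-V/def2-TZVP//B3LYP-D3(BJ)/def2-SVP in the gas phase that comes to 20.9 kcal/mol. The low-mode treatment in that state shows a barrier in free energy (low modes after Grimme, 1 M) above the separated molecules at ωB97M-V/def2-TZVP//B3LYP-D3(BJ)/def2-SVP in the gas phase that comes to 21.8 kcal/mol.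

The count can also start from the complex of the two partners. From that zero the calculation reaches a barrier in electronic energy above the complex of the two partners at ωB97M-V/def2-TZVP//B3LYP-D3(BJ)/def2-SVP in the gas phase that comes to 13.6 kcal/mol. The low-mode treatment from the same zero comes out as a barrier in free energy (low modes after Grimme, 1 atm) above the complex of the two partners at ωB97M-V/def2-TZVP//B3LYP-D3(BJ)/def2-SVP in the gas phase that comes to 15.2 kcal/mol. The distance between the two zeros is a question of its own. Counted from the complex of the two partners the barrier in electronic energy at B3LYP-D3(BJ)/def2-SVP in the gas phase is 4.0 kcal/mol higher than counted from the separated molecules. One caution: in a basis of this size each partner borrows the other's basis functions once the two are close, which lowers the complex and the transition state by a few kcal/mol against the separated molecules (basis-set superposition).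

Now for where the step leads. The step has a -52.7 kcal/mol reaction energy in electronic energy between the separate, relaxed molecules of the two sides at ωB97M-V/def2-TZVP//B3LYP-D3(BJ)/def2-SVP in the gas phase. The blind forecast of -41.0 kcal/mol for the reaction energy in electronic energy between the separate, relaxed molecules of the two sides at ωB97M-V/def2-TZVP//B3LYP-D3(BJ)/def2-SVP in the gas phase lies 11.7 kcal/mol over the calculated value. The path has a -49.9 kcal/mol reaction energy in electronic energy between the minima at the two ends of the path at ωB97M-V/def2-TZVP//B3LYP-D3(BJ)/def2-SVP in the gas phase. The path also has a -56.0 kcal/mol reaction energy in electronic energy between the minima at the two ends of the path at B3LYP-D3(BJ)/def2-SVP in the gas phase.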